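I start at the reactant end, with the two partners as drawn. The whole step is `F[c:2]1nc[cH:8][n:4][n:6]1.COc1ccccc1C[C:5]#[CH:1]>>COc1ccccc1C[c:5]1[c:2](F)nc[cH:8][cH:1]1.[N:4]#[N:6]`. One partner is the ring `F[c:2]1nc[cH:8][n:4][n:6]1`, the other is `C#CCc1ccccc1OC`. I read that ring atom by atom. It has six members, and three of them are nitrogen. C2 carries the fluorine and is bonded to N6. N6 is bonded to N4, and N4 is bonded to C8. C8 carries a hydrogen. The third nitrogen has no label and stands between C2 and a carbon that also has none.

Now the second partner. C5 and C1 are joined by a triple bond. C1 is the terminal carbon and carries a hydrogen. C5 carries a methylene group, and that methylene group links to a benzene ring with a methoxy group on the neighbouring ring carbon.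

I compare the two sides. C2-C5 forms. C8-C1 forms. C2-N6 breaks. N4-C8 breaks. That makes two bonds formed and two broken. N4 and N6 depart as `N#N`. The rest is `COc1ccccc1C[c:5]1[cH:1][cH:8]cn[c:2]1F`, a new six-membered ring with one nitrogen, in which C2 is bonded to C5 and C8 is bonded to C1. The fluorine stays on C2, and the methylene group stays on C5.

As drawn, from left to right, this step is a Diels-Alder reaction of a triazine or pyridazine with an alkyne in which dinitrogen leaves in the same kinetic step. From the saddle point the path followed at this level leads down to the aromatic ring and dinitrogen and passes the bicyclic adduct's geometry without stopping at a minimum.

I fix my terms: the setting, unless another is named: electronic energy, B3LYP-D3(BJ)/def2-SVP, the gas phase, with a barrier measured from the complex of the two partners. By bond order is meant the Wiberg bond order in the IAO basis, by charge the IAO charge. The path runs in two stages through a single transition state, with no minimum between them.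

I take the open matters one at a time. Where does the transition state lie? The transition state is reached at 16% of the stretch of the path in which the bonds change. How high is that saddle point? The climb comes out as a 25.9 kcal/mol barrier above the complex of the two partners, in electronic energy at B3LYP-D3(BJ)/def2-SVP in the gas phase. Beside it stands a 27.8 kcal/mol barrier above the complex of the two partners, in electronic energy at ωB97M-V/def2-TZVP//B3LYP-D3(BJ)/def2-SVP in the gas phase. How far have the four bonds come there? The four forming and breaking bonds have made 20% of their change in bond order at the transition state, on average: by that measure (under 40% early, over 60% late) it is early; where it lies on the way, in per cent of the stretch, is another measure.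

I step past the saddle point and keep walking along the path. My eyes stay on the pairs C2 and C5, C8 and C1, and on the ring bonds at N6 and N4. Once 24% of the stretch of the path in which the bonds change lies behind, the electronic energy at B3LYP-D3(BJ)/def2-SVP in the gas phase has come to 21.6 kcal/mol above the complex of the two partners; C2-C5 measures 2.09 Å (bond order 0.48), C8-C1 measures 1.93 Å (0.61), C2-N6 measures 1.39 Å (1.13), N4-C8 measures 1.42 Å (1.12).

Do the four bonds change together or one after the other? Along the path C2-N6 lags behind C2-C5, and along the path N4-C8 lags behind C8-C1. C2-C5 reaches half of its change at 32% of the stretch of the path in which the bonds change, and C2-N6 reaches half of its change at 67% of that stretch. Do C2-N6 and N4-C8 keep pace with each other? Along the path N4-C8 and C2-N6 change together.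

Now I turn to C2-N6 and N4-C8, the two bonds that break. Once 76% of the stretch of the path in which the bonds change lies behind, the electronic energy at B3LYP-D3(BJ)/def2-SVP in the gas phase has come to 27.5 kcal/mol below the complex of the two partners; C2-C5 measures 1.47 Å (bond order 1.08), C8-C1 measures 1.46 Å (1.17), C2-N6 measures 1.81 Å (0.49), N4-C8 measures 1.87 Å (0.47). At 76% of that stretch the path is not yet at its end: the energy there lies 70.4 kcal/mol above the minimum at the product end of the path. The calculation finds a reaction energy that comes to -97.9 kcal/mol between the minima at the two ends of the path, in electronic energy at B3LYP-D3(BJ)/def2-SVP in the gas phase.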